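`C1COC([C:1](C2OCCO2)=[CH:4][CH2:9][N:5]=[N+:2]=[N-:8])O1`

Notes to self on the azide shift series. Two identical groups sit on C1, the substituted alkene carbon. C4, its neighbour, carries a single hydrogen, and C9 next along is a methylene bonded to N5 of the azide. Here is the step as drawn for the 1,3-dioxolan-2-yl member: `C1COC([C:1](C2OCCO2)=[CH:4][CH2:9][N:5]=[N+:2]=[N-:8])O1>>C1COC([C:1](C2OCCO2)([N:8]=[N+:2]=[N-:5])[CH:4]=[CH2:9])O1`. All four members share this bond change. N8 is the terminal nitrogen of the azide. N8-C1 forms and N5-C9 breaks. Along the carbon chain, C9-C4 rises to a double bond and C4-C1 drops to a single bond. In the product C1 carries N8, both of its groups and C4, while C4 and C9 make up a vinyl end.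

What differs is the pair of groups on C1, directly on a reacting atom. Beside `[N-:8]=[N+:2]=[N:5][CH2:9][CH:4]=[C:1](C1OCCO1)C1OCCO1` stand `[N-:8]=[N+:2]=[N:5][CH2:9][CH:4]=[C:1](C1CC1)C1CC1` with cyclopropyl, `COC[C:1](=[CH:4][CH2:9][N:5]=[N+:2]=[N-:8])COC` with methoxymethyl and `CC[C:1](=[CH:4][CH2:9][N:5]=[N+:2]=[N-:8])CC` with ethyl. There are two ways to sort them as drawn. The 1,3-dioxolan-2-yl group is a five-membered ring containing two oxygens, cyclopropyl is a three-membered ring of carbons, and methoxymethyl and ethyl are open chains. That is the sorting by rings. Then there is the sorting by oxygen. In 1,3-dioxolan-2-yl the carbon bonded to C1 carries two oxygens, in methoxymethyl it carries one, and in cyclopropyl and ethyl it carries none.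

Open questions: how high is the barrier in each member, and does either sorting show up in it? What else changes from member to member?

Convention for everything below: barriers are counted from the reactant at its lowest located minimum; unless something else is named they are given in electronic energy, in the gas phase, at ωB97M-V/def2-TZVP//B3LYP-D3(BJ)/def2-SVP. For the shift itself, the calculation finds, in rising order of the barrier in electronic energy above the reactant at its lowest located minimum at ωB97M-V/def2-TZVP//B3LYP-D3(BJ)/def2-SVP in the gas phase: the ethyl member, 25.0 kcal/mol; the methoxymethyl member, 26.1 kcal/mol, and the cyclopropyl member, 26.4 kcal/mol, and the 1,3-dioxolan-2-yl member, 26.8 kcal/mol, about the same. Across the members that comes to a range of 1.8 kcal/mol between the lowest and the highest value of the barrier in electronic energy above the reactant at its lowest located minimum at ωB97M-V/def2-TZVP//B3LYP-D3(BJ)/def2-SVP in the gas phase in the series.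

Both sides as drawn contain one azide and one carbon-carbon double bond. What does the energy of the whole shift come to? Computed for each member, in rising order of the reaction energy in electronic energy between the separate, relaxed molecules of the two sides at ωB97M-V/def2-TZVP//B3LYP-D3(BJ)/def2-SVP in the gas phase: the 1,3-dioxolan-2-yl member, -1.8 kcal/mol, and the ethyl member, -1.7 kcal/mol, and the methoxymethyl member, -1.4 kcal/mol, about the same; the cyclopropyl member, 0.2 kcal/mol.

Now the transition state, and the convention for bonds and charges: charges are IAO charges and bond orders are Wiberg bond orders in the IAO basis, at B3LYP-D3(BJ)/def2-SVP. Where does it sit on the path? In the calculation, the transition state is central in all four members. How long is the forming bond at that point? In rising order of the length of N8-C1 at the transition state: the 1,3-dioxolan-2-yl member, 2.13 Å, and the methoxymethyl member, 2.14 Å, about the same; the ethyl member, 2.20 Å, and the cyclopropyl member, 2.22 Å, about the same. And how far has the breaking bond come? In rising order of the share of its change in bond order that N5-C9 has made at the transition state: the 1,3-dioxolan-2-yl member, 61%, and the ethyl member, 64%, and the methoxymethyl member, 64%, about the same; the cyclopropyl member, 70%.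

Next, the forming bond, one member at a time. For ethyl, N8-C1 has made 32% of its change in bond order at the transition state of the ethyl member, and at the transition state of the ethyl member, N5-C9 is further along than N8-C1. For cyclopropyl, N8-C1 has made 31% of its change in bond order at the transition state of the cyclopropyl member, and at the transition state of the cyclopropyl member, N8-C1 is less advanced than N5-C9. For methoxymethyl, N8-C1 has made 35% of its change in bond order at the transition state of the methoxymethyl member, and at the transition state of the methoxymethyl member, N8-C1 is less advanced than N5-C9. For 1,3-dioxolan-2-yl, N8-C1 has made 35% of its change in bond order at the transition state of the 1,3-dioxolan-2-yl member.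

One quantity remains to check, on the atom that carries the varied groups and takes up N8. What charge does C1 have at the transition state? In rising order of the charge on C1 at the transition state: the 1,3-dioxolan-2-yl member, 0.05 e; the methoxymethyl member, 0.09 e; the cyclopropyl member, 0.14 e, and the ethyl member, 0.14 e, about the same.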